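We begin with the ring of atoms in which the bonds change, and for that we put the whole step on the board: `F/[CH:1]=[CH:7]/[CH:6]=[CH2:5].C[Si](C)(C)C[CH:3]=[O:8]>>C[Si](C)(C)C[C@H:3]1[CH2:5][CH:6]=[CH:7][C@H:1](F)[O:8]1`. As drawn, from left to right, this step is a hetero-Diels-Alder reaction of a diene with a heterodienophile. At the saddle point the reacting atoms C1, C7, C6, C5, C3 and O8 form a ring of six atoms, and the transition state is exo. Let us walk around that ring on the drawing. The methylene end of the diene, C5, meets the carbonyl carbon C3, and C5-C3 forms. At the other end of the diene, C1 bears the fluorine and meets the carbonyl oxygen, and C1-O8 closes. C3-O8 drops to a single bond. Inside the diene, C5-C6 and C7-C1 drop to single bonds, and C6-C7 rises to a double bond. The trimethylsilylmethyl group stays on C3 throughout.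

Two questions now stand open on the board. How high is this saddle point, and how far does that number differ from one level to another? The saddle point and the minima on both sides are optimised at B3LYP-D3(BJ)/def2-SVP, and each other level we name is a single point on those geometries. The level is B3LYP-D3(BJ)/def2-SVP in the gas phase, the energies are given in electronic energy and a barrier is counted from the separated molecules, unless something else is named. For the climb to the saddle point, the calculation finds a barrier that comes to 20.3 kcal/mol in electronic energy above the separated molecules at B3LYP-D3(BJ)/def2-SVP in the gas phase. And what does the whole step release? For that we write down a reaction energy that comes to -33.9 kcal/mol in electronic energy between the separate, relaxed molecules of the two sides at B3LYP-D3(BJ)/def2-SVP in the gas phase.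

Now we keep the geometries and take M06-2X/6-311+G(d,p). This single point yields a barrier that comes to 24.8 kcal/mol in electronic energy above the separated molecules at M06-2X/6-311+G(d,p)//B3LYP-D3(BJ)/def2-SVP in the gas phase. For the two ends of the step we note a reaction energy that comes to -35.2 kcal/mol in electronic energy between the separate, relaxed molecules of the two sides at M06-2X/6-311+G(d,p)//B3LYP-D3(BJ)/def2-SVP in the gas phase. What is the shift in the barrier? From B3LYP-D3(BJ)/def2-SVP to M06-2X/6-311+G(d,p)//B3LYP-D3(BJ)/def2-SVP the barrier, counted from the separated molecules, rises by 4.5 kcal/mol; both barriers are in electronic energy in the gas phase.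

We turn then to ωB97X-D/def2-SVP, again as a single point. On the board goes a barrier that comes to 23.7 kcal/mol in electronic energy above the separated molecules at ωB97X-D/def2-SVP//B3LYP-D3(BJ)/def2-SVP in the gas phase. Beside it we write a reaction energy that comes to -39.5 kcal/mol in electronic energy between the separate, relaxed molecules of the two sides at ωB97X-D/def2-SVP//B3LYP-D3(BJ)/def2-SVP in the gas phase. And the shift here? From B3LYP-D3(BJ)/def2-SVP to ωB97X-D/def2-SVP//B3LYP-D3(BJ)/def2-SVP the barrier, counted from the separated molecules, rises by 3.4 kcal/mol; both barriers are in electronic energy in the gas phase.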